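`C[C@:7]1(c2ccccn2)[CH2:8][O:3][C:4]1=O`

The bonds at stake are C7-C8, O3-C4, C7-C4 and C8-O3 in this reaction: `C[C@:7]1(c2ccccn2)[CH2:8][O:3][C:4]1=O>>C[C:7](c1ccccn1)=[C:4]=O.[CH2:8]=[O:3]`. As drawn, from left to right, this step is a [2+2] cycloreversion of a beta-lactone to a ketene and a carbonyl compound. The reactant is a single molecule, and its ring holds four atoms in the sequence C7, C8, O3, C4, with C4 bonded back to C7. C4 is the carbonyl carbon of the lactone: it carries an oxygen outside the ring by a double bond, and its single bond to the ring oxygen O3 is the ester link. O3 is bonded to C8 on its other side. C8 is a methylene carbon, bearing two hydrogens beyond its two ring bonds. C7 is the quaternary carbon of the ring: apart from its ring bonds to C8 and C4, it carries a methyl group and a pyridine ring, attached through the pyridine carbon next to the nitrogen. The drawing marks C7 as a stereocentre. The pyridine nitrogen stands on a substituent outside the ring, and no bond to it changes. Two bonds break, C7-C8 and O3-C4, and the one molecule becomes two. C7-C4 rises to a double bond, and C8-O3 rises to a double bond. C4 now bears a double bond on each side, to C7 and to its carbonyl oxygen, while C7 keeps its methyl group and pyridine ring and is a stereocentre no longer; C8 and O3 leave as formaldehyde. Both barriers are electronic energies in the gas phase, counted from the reactant at its lowest located minimum, on geometries from B3LYP-D3(BJ)/def2-SVP. The barrier of this step: 62.2 kcal/mol at M06-2X/def2-TZVP; 63.2 kcal/mol at ωB97M-V/def2-TZVP; the move, +1.0 kcal/mol. Its class, 161 steps computed alike, has a median of +0.7 kcal/mol for that change, with eight of ten from +0.1 kcal/mol to +1.6 kcal/mol: this step lies inside that span. Add the class's median to a barrier at M06-2X/def2-TZVP: in eight of ten or more of these steps the sum lay within 0.9 kcal/mol of the barrier at ωB97M-V/def2-TZVP; on a next step of the class allow for as much. For this step the sum is 62.9 kcal/mol and the barrier at ωB97M-V/def2-TZVP 63.2 kcal/mol: 0.3 kcal/mol apart, within the allowance.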